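`CC[n:8]1[n:6][c:1](CC(C)C)[o:9][c:7]1=O`

Question: which bonds change as this ring comes apart, and how high is the barrier of the step?

An ethyl group sits on N8, an isobutyl group sits on C1 and a carbonyl oxygen sits on C7 in the reaction as drawn, `CC[n:8]1[n:6][c:1](CC(C)C)[o:9][c:7]1=O>>CC[N-:8][N+:6]#[C:1]CC(C)C.O=[C:7]=[O:9]`. As drawn, from left to right, this step is a loss of carbon dioxide from a 1,3,4-oxadiazol-2(3H)-one to a nitrile imine.

The reactant is a five-membered ring, running N8, N6, C1, O9, C7 and back to N8. N6 carries no substituent and is double-bonded to C1. O9 also carries no substituent and links C1 to the carbonyl carbon C7, which is bonded to N8 as well. Two ring bonds break: C1-O9 and N8-C7. C7, O9 and the carbonyl oxygen then make up carbon dioxide, `O=[C:7]=[O:9]`, where C7-O9 rises to a double bond and C7 bears two double bonds to oxygen. The other product, `CC[N-:8][N+:6]#[C:1]CC(C)C`, is an open chain. In it, C1-N6 is a triple bond, and C1 bears that triple bond and the isobutyl group. N6 carries a formal positive charge, and N8 bears the ethyl group and a formal negative charge.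

Measured from the reactant at its lowest located minimum, the two barriers share one level, B3LYP-D3(BJ)/def2-SVP, which also gave geometries and harmonic frequencies; the gas counts as ideal, 1 atm, 298.15 K; in this class one molecule passes through the saddle point. A Gibbs free energy of activation adds to the electronic barrier the changes in zero-point energy, thermal enthalpy and, times minus the temperature, entropy. The correction of -4.3 kcal/mol carries this step's electronic barrier, 53.3 kcal/mol, to the barrier in free energy, 49.0 kcal/mol. -1.7 kcal/mol is the entropy term by itself: translation and nearly all rotation of the single molecule carry through to the saddle point unchanged. The corrections of 111 counted steps of the class have a median of -4.8 kcal/mol; four fifths lie from -5.7 kcal/mol to -4.2 kcal/mol; the step told here lies inside that range. Taking 4.8 kcal/mol off the electronic barrier of each of these steps gave the one in free energy to within 0.9 kcal/mol in at least four cases in five: the margin to keep. 53.3 kcal/mol less 4.8 kcal/mol leaves 48.5 kcal/mol; computed: 49.0 kcal/mol; the gap, 0.5 kcal/mol, lies inside the margin.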